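The forecaster has the same drawing on the board that we have, along with the bonds that change, the level and the medium. It has no energy, no length and no charge from the calculation. Let us draw what it sees. The step is `C/[N+:1]([CH2-:2])=[CH:7]\C.C[C:6]#[C:5]c1ccoc1>>C[N:1]1[CH2:2][C:6](C)=[C:5](c2ccoc2)[C@H:7]1C`. The step drawn here, read from left to right, is a 1,3-dipolar cycloaddition of an azomethine ylide to an alkyne. Partner A is `[CH2-:2]/[N+:1](C)=[CH:7]/C`, which bears N1, C2 and C7, and partner B is `C[C:6]#[C:5]c1ccoc1`, which bears C5 and C6.

Let us read the drawing slowly. In partner A, N1 carries a methyl group and the formal positive charge. C2 is a bare methylene end with the formal negative charge. C7 carries a methyl group and a hydrogen, and it is joined to N1 by the drawn double bond. In partner B, C5 carries the furyl ring, C6 carries a methyl group, and a triple bond joins the two. On the right we draw a ring of five atoms: N1, C2, C6, C5 and C7. Two bonds form, C7-C5 and C2-C6. C7-N1 drops to a single bond, and C5-C6 is drawn double in the ring.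

What would somebody make of this with only the drawing? The forecaster reasoned that partner A would have a high-lying filled orbital and would feed electrons into partner B. It reasoned that partner B would be a poor acceptor with only a methyl group and a furyl ring on it, and that this would raise the barrier. The forecaster expected a low distortion cost for partner A to keep the climb in check. The forecaster reasoned that C2 would be the more exposed and more carbanionic end of partner A. It reasoned that C6 with its methyl group would be easier to approach than C5 with its furyl ring. The forecaster expected C2-C6 to be the shorter contact at the transition state, and it expected C7-C5 to be the longer one. The forecaster judged that a transition state of this type would be neither very early nor very late. The forecaster concluded that the position would be central.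

Now we open the calculation. The path runs in one stage. We take the two contacts one at a time. The optimised structure has a C7-C5 distance of 2.67 Å at the transition state. The forecast of 2.55 Å for C7-C5 is 0.12 Å shorter than the calculated value and counts as a hit. The contact at the methylene end comes to a C2-C6 distance of 2.42 Å. The forecast of 2.25 Å for C2-C6 is 0.17 Å shorter than the calculated value. For scale, the finished ring has a C7-C5 distance of 1.53 Å at the product end of the path and a C2-C6 distance of 1.52 Å.

Next comes the height of the climb. Unless something else is named, barriers are counted from the complex of the two partners and given in electronic energy, in the gas phase, at ωB97M-V/def2-TZVP//B3LYP-D3(BJ)/def2-SVP. On the board we write a barrier of 4.7 kcal/mol at ωB97M-V/def2-TZVP//B3LYP-D3(BJ)/def2-SVP in the gas phase, in electronic energy, above the complex of the two partners. The blind forecast of 14.0 kcal/mol for the barrier in electronic energy above the complex of the two partners at ωB97M-V/def2-TZVP//B3LYP-D3(BJ)/def2-SVP in the gas phase lies 9.3 kcal/mol over the calculated value. Once the ring has closed, the calculation has a reaction energy of -80.5 kcal/mol at ωB97M-V/def2-TZVP//B3LYP-D3(BJ)/def2-SVP in the gas phase, in electronic energy, between the minima at the two ends of the path.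

What does it cost the partners to reach that geometry? The electronic distortion energy of partner B at B3LYP-D3(BJ)/def2-SVP in the gas phase, 6.2 kcal/mol, is larger than that of partner A, 3.6 kcal/mol. Against those costs stands an electronic interaction energy of -13.7 kcal/mol between the two distorted partners at the transition state at B3LYP-D3(BJ)/def2-SVP in the gas phase.

Let us sketch the frontier levels beside this. The calculation places the HOMO of partner A at -3.9 eV at B3LYP-D3(BJ)/def2-SVP and the LUMO of partner B at -0.3 eV at B3LYP-D3(BJ)/def2-SVP. For the opposite pairing we have the HOMO of partner B at -6.1 eV at B3LYP-D3(BJ)/def2-SVP and the LUMO of partner A at 0.1 eV at B3LYP-D3(BJ)/def2-SVP. The gap from the HOMO of partner B to the LUMO of partner A at B3LYP-D3(BJ)/def2-SVP, 6.2 eV, is larger than the gap from the HOMO of partner A to the LUMO of partner B at B3LYP-D3(BJ)/def2-SVP, 3.6 eV.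

Our remaining question is how far the electrons and the bonds have moved. The charges are IAO charges and the bond orders are of Wiberg's kind, in the IAO basis, at B3LYP-D3(BJ)/def2-SVP. Between the partners, partner A has given up 0.17 e of charge at the transition state, and partner B has taken up 0.17 e of charge at the transition state. The two new bonds stand at a C7-C5 bond order of 0.14 at the transition state and a C2-C6 bond order of 0.22. Within the partners we find a C7-N1 bond order of 1.38, a C5-C6 bond order of 2.52 and a C2-N1 bond order of 1.29. How far along is that? C7-C5 has covered 14% of the way to its product bond order, and C2-C6 has covered 21% of the way to its product bond order. The two forming bonds have made 18% of their change in bond order on average, alongside a synchronicity of 0.79 at the transition state. As for the place of the transition state on the path, the blind forecast that the transition state would be central does not hold: this is an early transition state.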